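`C[C@@H:2]1[CH:3]=[C:6](c2ccco2)[CH2:5][C:4]1=[O:7]`

The reactant is a cyclic ketone with a five-membered ring. Its carbonyl carbon, C4, bears O7 and has a saturated carbon on either side. On one side stands C2, a stereocentre that carries a methyl group and one hydrogen. On the other stands C5, an unsubstituted methylene. Beyond these two neighbours lies the ring double bond between C3 and C6. C3 carries only a hydrogen, while C6 bears a furyl group and is the ring atom bonded to C5. The carbonyl group and the double bond are thus separated on each side by one saturated carbon.

The step under discussion is `C[C@@H:2]1[CH:3]=[C:6](c2ccco2)[CH2:5][C:4]1=[O:7]>>C/[CH:2]=[CH:3]/[C:6](c1ccco1)=[CH2:5].[C-:4]#[O+:7]`. The step drawn here, read from left to right, is a cheletropic loss of carbon monoxide from a cyclic ketone to a diene.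

Read against the drawing, C2-C4 and C5-C4 break, and C4 leaves with O7 as carbon monoxide. C2-C3 rises to a double bond and C6-C5 rises to a double bond, while C3-C6 drops to a single bond. The open-chain diene thus keeps the furyl group on C6 and the methyl group on C2, and C5 becomes its methylene end. C4-O7 is drawn as a double bond on the left and as a triple bond on the right.

From the structures alone, several expectations would arise. The forecaster pictured both bonds to C4 being cleaved in the same event, and it expected a path of one stage through a single transition state with no intermediate. The forecaster argued that the two breaking bonds would differ. It reasoned that the methyl group on C2 would weaken the bond to C4 and would stabilise developing radical or allylic character at C2. The forecaster concluded that C2-C4 should stretch further and should change before C5-C4. The forecaster reasoned that the barrier would come from the cost of breaking two carbon-carbon sigma bonds, and it thought that furyl conjugation and the methyl group would trim that cost somewhat. The forecaster assumed that bond making and bond breaking would balance over the whole reaction, and it concluded that the transition state should lie midway between reactant and product.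

The calculation can now be followed from the reactant end of the path. Two conventions apply from here on. Unless something else is named, an energy here is an electronic energy at B3LYP-D3(BJ)/def2-SVP in the gas phase, and a barrier is counted from the minimum at the reactant end of the path. Charges are IAO charges and bond orders are Wiberg bond orders in the IAO basis.

Along the path, the pair of bonds at C4 is what to watch, length and bond order side by side. In the calculation, 24% into the stretch of the path in which the bonds change, the electronic energy at B3LYP-D3(BJ)/def2-SVP in the gas phase stands at 34.2 kcal/mol above the minimum at the reactant end of the path; C2-C4 is 1.90 Å long (bond order 0.72), C5-C4 is 1.58 Å long (0.91). Attention then moves to the top of the profile, with the same pair of bonds in view. Where does the transition state lie? The transition state comes at 57% of the stretch of the path in which the bonds change. There, 57% into the stretch of the path in which the bonds change, the electronic energy at B3LYP-D3(BJ)/def2-SVP in the gas phase stands at 52.3 kcal/mol above the minimum at the reactant end of the path; C2-C4 is 2.28 Å long (bond order 0.32), C5-C4 is 1.98 Å long (0.49). The point at 57% of that stretch is not the path's end: its energy stands 21.8 kcal/mol above the minimum at the product end of the path. The calculation gives a 30.5 kcal/mol reaction energy in electronic energy between the minima at the two ends of the path at B3LYP-D3(BJ)/def2-SVP in the gas phase. At this level, the step is more uphill than the forecaster's assumed balance of bond making and bond breaking would suggest.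

How high is the climb to the saddle point? The calculation places it at a barrier of 52.3 kcal/mol in electronic energy above the minimum at the reactant end of the path at B3LYP-D3(BJ)/def2-SVP in the gas phase. Beside it stands a barrier of 55.2 kcal/mol in electronic energy above the minimum at the reactant end of the path at ωB97M-V/def2-TZVP//B3LYP-D3(BJ)/def2-SVP in the gas phase. As to the height of the climb, the blind forecast of 44.0 kcal/mol for the barrier in electronic energy above the minimum at the reactant end of the path at B3LYP-D3(BJ)/def2-SVP in the gas phase came out 8.3 kcal/mol too low.

What of the position of the saddle point and the shape of the path? The blind forecast that the transition state would be central holds: judged by how far the bond changes have come, the transition state is central. The forecast that the path would run in one stage holds: along the path the bonds change in one stage.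

Do the two breaking bonds change together or one after the other? The computed path has it that C2-C4 is half changed at 45% of the stretch of the path in which the bonds change. For the other bond at C4, C5-C4 is half changed at 57% of that stretch. On the matter of sequence, the blind forecast that C2-C4 would change before C5-C4 along the path has the numbers leaning in its favour: they put C2-C4 ahead, though not by enough on every measure for a firm call.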